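In `Cc1cccc([S@@H+:1][Si-:3](C)C)c1>>Cc1cccc([S:1][SiH:3](C)C)c1`, the bond Si3-H1 has to be made and the bond S1-H1 has to be broken.

The step drawn here, read from left to right, is a shift of a hydrogen from sulfur to silicon in the Lewis adduct of a silylene with a single thiol molecule, the second half of the insertion into the S-H bond, computed in the gas phase.

The two structures are isomers, with one molecule on each side and the same atoms in both. The molecule on the left has no net charge but carries two formal charges, a positive one on S1 and a negative one on Si3. S1 is drawn there with three bonds, one lone pair and a defined configuration, and one of its three bonds is the bond to H1. Si3 also has three bonds, two of them to methyl groups, and its formal negative charge corresponds to one lone pair. The substituent on S1 is a six-membered benzene ring with a methyl group meta to the sulfur. The molecule on the right is a silyl sulfide, and none of its atoms carries a formal charge. In this structure S1 has two bonds, two lone pairs and no drawn configuration. Si3 has four bonds and no lone pair, and H1 is now its hydrogen substituent. On the left, Si3 bears no hydrogen; on the right, S1 bears none.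

Throughout this class one molecule becomes another; a reaction energy here is the product side's energy less the reactant side's, taken between the reactant and the product, each at its lowest located minimum; a single level serves throughout, B3LYP-D3(BJ)/def2-SVP in the gas phase, for geometries and harmonic frequencies too. In electronic energy the reaction energy is -53.9 kcal/mol, with zero-point energy -53.2 kcal/mol: this step's correction comes to +0.7 kcal/mol. Zero-point energy is what vibrations hold even at absolute zero, and the correction is its change from the reactant side to the product side; as many molecules leave as entered, and what changes is how stiff the vibrations are. Over all 17,607 computed steps in which one molecule becomes another, whatever their class, none larger than 26 non-hydrogen atoms, the middle one of the corrections is 0.0 kcal/mol; four in five stay between -0.9 kcal/mol and +1.9 kcal/mol; a step of an unknown class can go by the rule by the count of molecules: its electronic reaction energy alone, with a margin of 1.9 kcal/mol. Narrowed to this class (141 counted steps) the median correction is +0.8 kcal/mol and four in five fall between +0.7 kcal/mol and +1.0 kcal/mol; the step told here stands at the lower end of that range. On a further step of the class the estimate of the reaction energy with zero-point energy is its electronic reaction energy plus 0.8 kcal/mol, with a margin of 0.2 kcal/mol, that range's farthest reach from its median, which covers at least four in five of the counted steps; the two margins come from how far the corrections scatter; the error of the level itself is in neither. On this step the rule by the count of molecules adds nothing: -53.9 kcal/mol against -53.2 kcal/mol computed, 0.7 kcal/mol apart, inside the count's margin of 1.9 kcal/mol. Worked with the class's median, -53.9 kcal/mol plus 0.8 kcal/mol comes to -53.1 kcal/mol, which lies 0.1 kcal/mol from the computed -53.2 kcal/mol, inside the class's margin of 0.2 kcal/mol; the nearer estimate is the class's.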